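What sits on the reacting atoms, as drawn? The reaction is `C[Si:1](C)(C)[N:9](c1cccc([N+](=O)[O-])c1)[CH:4]=[O:3]>>C[Si:1](C)(C)[O:3]/[CH:4]=[N:9]/c1cccc([N+](=O)[O-])c1`.

On the left, N9 carries three groups: a trimethylsilyl group through Si1, a phenyl ring, and a formyl group. The formyl carbon C4 holds one hydrogen and a double bond to O3. The molecule is a formamide with silicon and an aryl ring on its nitrogen, and O3 has C4 as its one neighbour.

What stands next to N9 in the ring? The ring carbon bound to N9 is separated by one ring carbon from the carbon that bears the nitro group, which places that group meta to N9.

As drawn, from left to right, this step is a 1,3-shift of a silyl group from nitrogen to oxygen.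

What molecule stands on the right? It is a silyl imidate. O3 has two neighbours, Si1 and C4. C4 lies between O3 and N9 and bears its hydrogen. N9 has two neighbours, C4 and the aryl ring. Both sides hold the same atoms in the same numbers, so the two molecules are isomers.

Which bonds differ between the two sides? Si1-O3 is the new bond on the product side, and Si1-N9 is gone. Between the same heavy atoms, N9-C4 rises to a double bond and C4-O3 drops to a single bond.

The comparison is of electronic energies in the gas phase; both levels are run on one set of geometries, from B3LYP-D3(BJ)/def2-SVP; each reaction energy is taken between the reactant and the product, each at its lowest located minimum. From M06-2X/def2-TZVP to ωB97M-V/def2-TZVP this step's reaction energy goes from -1.6 kcal/mol to -0.3 kcal/mol, a shift of +1.3 kcal/mol. Among the 198 steps counted for this class, the shift has a median of +0.9 kcal/mol, eight of ten from +0.5 kcal/mol to +1.4 kcal/mol; this step, one of those counted, lies inside that span. As to a further step of the class, its reaction energy at M06-2X/def2-TZVP plus 0.9 kcal/mol stands for the one at ωB97M-V/def2-TZVP, allowing 0.5 kcal/mol, as far as that span reaches from the median; what the margin covers is the shift's spread among the counted steps, not the error of either level. This step by the rule: -1.6 kcal/mol plus 0.9 kcal/mol comes to -0.7 kcal/mol, where ωB97M-V/def2-TZVP gives -0.3 kcal/mol; the difference, 0.4 kcal/mol, is inside the margin.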